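Begin at the reactant end of the path, before any bond has started to change. Here is the whole step in front of you: `C/[CH:3]=[CH:9]/C(F)(F)F.C[C:8](=[O:5])[O:2][OH:4]>>C[C@@H:3]1[C@@H:9](C(F)(F)F)[O:4]1.C[C:8]([OH:5])=[O:2]`. The step drawn here, read from left to right, is an epoxidation of an alkene by a peracid (the Prilezhaev reaction).

What do you have on the left? You have the alkene `C/[CH:3]=[CH:9]/C(F)(F)F` and the peracid `CC(=O)OO`, which is peracetic acid. Take the alkene first. Its double bond is C3-C9, and each of these two carbons carries one hydrogen and one group: C3 bears a methyl group, C9 bears a trifluoromethyl group, and the two groups stand trans across the double bond as drawn.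

Now the peracid. Walk along its chain from the far end. A methyl group sits on C8, the carbonyl carbon. C8 is double-bonded to O5 and single-bonded to O2. O2 is joined to O4, and O4 carries H4. So you have a peroxide link, O4-O2, with a hydroxyl end at O4.

Which oxygen goes to the alkene? Read the right-hand side. The epoxide `C[C@H:3]1[O:4][C@@H:9]1C(F)(F)F` holds O4 in a three-membered ring with C3 and C9, with the methyl group still on C3 and the trifluoromethyl group still on C9. The other product is acetic acid `C[C:8](=[O:2])[OH:5]`, and there the former H4 sits on O5.

What has to happen, then? Three bonds form: C3-O4, C9-O4 and H4-O5. Two bonds break: O4-H4 and O4-O2. So O4 parts from O2, gives up its hydrogen and ends up bound to both alkene carbons, while H4 passes to O5.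

Three further bonds change in order. C3-C9 drops to a single bond. O2-C8 rises to a double bond, and C8-O5 drops to a single bond. Look at what that does to the acid part: the two oxygens on C8 trade roles. O5 starts as the carbonyl oxygen and ends as the hydroxyl oxygen, and O2 starts in the peroxide link and ends as the carbonyl oxygen. All eight of these changes belong to the same step.

How far a bond has come means the share that it has made of its change in Wiberg bond order between the path's two ends; energies are electronic, at B3LYP-D3(BJ)/def2-SVP, in the gas phase, counted from the complex of the two partners. 22.3 kcal/mol up to the saddle point, -52.5 kcal/mol from end to end of the path. At the saddle point C3-O4 measures 2.04 Å (bond order 0.32), C9-O4 measures 2.00 Å (bond order 0.35), H4-O5 measures 1.53 Å (bond order 0.20), O4-H4 measures 1.03 Å (bond order 0.66) and O4-O2 measures 1.86 Å (bond order 0.50). At the saddle point the several forming and breaking bonds have come 32% of their way on the mean; its class, 120 steps computed alike, has a median of 28%, with eight of ten from 23% to 32%: this step lies at the upper edge of that span, within a point of its end. Of these steps the half with a reaction energy of -52.6 kcal/mol or under has its saddle points at a median of 27%, the other half at 29%: in this class the bonds have come less far at the saddle points of the more downhill steps; this step is of the less downhill half. Beside two other classes computed alike, from the most downhill on, each with its median reaction energy and the median of how far the bonds have come at its saddle points: this step's own class, 120 steps: -52.6 kcal/mol, 28%; 68 steps of the kind a [2+2] cycloaddition of two ketenes to a cyclobutane-1,3-dione: -27.8 kcal/mol, 39%; 58 steps of the kind a 1,5-electrocyclisation of a vinyldiazo compound to a 3H-pyrazole: -2.4 kcal/mol, 41%. Within 5 points of the median of this step's class: there lie eight of ten or more of its steps, and so much a next step of the class has to allow for; less far the more downhill that next step is. At the more reliable ωB97M-V/def2-TZVP the median reaction energy for the 1,5-electrocyclisation of a vinyldiazo compound to a 3H-pyrazole would be about -9 kcal/mol in place of -2.4 kcal/mol.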